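The forecaster thought of the acetyl group first on seeing `CC/[N:6]=[N+:7](\C)[N-:9]C(C)=O.C[CH:3]=[CH2:2]>>CC[N:6]1[N:7](C)[N:9](C(C)=O)[CH2:2][C@H:3]1C`: that group should drain electron density from N9. As drawn, from left to right, this step is a 1,3-dipolar cycloaddition of an azimine to an alkene. Partner A is `CC/[N:6]=[N+:7](\C)[N-:9]C(C)=O`, which bears N6, N7 and N9, and partner B is `[CH2:2]=[CH:3]C`, which bears C2 and C3. In partner A the chain runs from N6 through N7 to N9. N6 bears an ethyl group, N7 a methyl group and N9 the acetyl group. In partner B, C3 bears a methyl group and C2 is a methylene end. N6-C3 and N9-C2 form, so a five-membered ring closes.

What has to be known about this step? Three things: how high the barrier is, how long the two forming bonds are at the transition state, and where on the path that transition state stands. The forecaster argued that partner A would be less nucleophilic at N9 and more electrophilic overall. The forecaster judged partner B to be only mildly electron-rich, and it expected a moderate frontier-orbital match. The forecaster reasoned that the barrier should then be that of an ordinary unactivated case. The forecaster expected the two forming bonds to be unequal. The bond from N9 to the terminal carbon C2 should be the more advanced one. N6-C3 should trail because of the methyl group on C3 and because N6 should be the less charged end. Both distances should stay beyond the final ring bond lengths, and the forecaster concluded that the transition state would be early.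

Before any length means anything, is there a true saddle point, and what moves in it? The optimised structure has a single imaginary frequency of 335i cm-1. Of the stretching of the two forming bonds in the imaginary mode, N9-C2 makes up 56%.

What, then, are the distances themselves? Starting from the methyl-bearing carbon, the optimised structure has N6-C3 measuring 2.19 Å at the transition state; the forecast of 2.32 Å for N6-C3 was 0.13 Å too long, which counts as a hit. The forecast of 2.14 Å for N9-C2 was 0.04 Å too short, which counts as a hit, and the geometry there shows N9-C2 measuring 2.18 Å. Set side by side, N6-C3 at the transition state, 2.19 Å, and N9-C2, 2.18 Å, are about the same. For scale, the finished ring has N6-C3 measuring 1.47 Å at the product end of the path and N9-C2 measuring 1.47 Å.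

A distance alone leaves a question open: how far have the bonds come? Bond orders are Wiberg bond orders in the IAO basis and charges are IAO charges, at B3LYP-D3(BJ)/def2-SVP. The new links stand at N6-C3 with a bond order of 0.33 at the transition state and N9-C2 with a bond order of 0.32. The old framework of the two partners carries C3-C2 with a bond order of 1.55, N6-N7 with a bond order of 1.31 and N7-N9 with a bond order of 1.24. On the position along the path, the two forming bonds have made 33% of their change in bond order on average, and the blind forecast that the transition state would be early holds: the transition state is early. Along the path the bonds change in one stage, and along the path N6-C3 and N9-C2 change together.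

That leaves the energy, and a sceptic wants to see its parts before its total. The level is ωB97M-V/def2-TZVP//B3LYP-D3(BJ)/def2-SVP in the gas phase and the energies are given in electronic energy, unless something else is named; a barrier is counted from the separated molecules. What does each partner pay to reach the geometry of the saddle point? The bill on the three-nitrogen side is 13.5 kcal/mol of electronic energy to distort partner A into its transition-state shape at B3LYP-D3(BJ)/def2-SVP in the gas phase. On the alkene side it is 5.9 kcal/mol of electronic energy to distort partner B into its transition-state shape at B3LYP-D3(BJ)/def2-SVP in the gas phase. Against these stands an electronic interaction energy of -15.9 kcal/mol between the two distorted partners at the transition state at B3LYP-D3(BJ)/def2-SVP in the gas phase.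

Which frontier orbitals face each other? Partner A has the HOMO of partner A at -6.4 eV at B3LYP-D3(BJ)/def2-SVP and the LUMO of partner A at -1.7 eV at B3LYP-D3(BJ)/def2-SVP. Partner B has the HOMO of partner B at -7.0 eV at B3LYP-D3(BJ)/def2-SVP and the LUMO of partner B at 0.4 eV at B3LYP-D3(BJ)/def2-SVP. Across the pair, the gap from the HOMO of partner B to the LUMO of partner A at B3LYP-D3(BJ)/def2-SVP, 5.3 eV, is smaller than the gap from the HOMO of partner A to the LUMO of partner B at B3LYP-D3(BJ)/def2-SVP, 6.8 eV. Does charge move between the partners on the way up? Partner B has given up 0.06 e of charge at the transition state, and partner A has taken up 0.06 e of charge at the transition state.

What does the whole step release between its two ends? The calculation arrives at a -50.5 kcal/mol reaction energy in electronic energy between the separate, relaxed molecules of the two sides at ωB97M-V/def2-TZVP//B3LYP-D3(BJ)/def2-SVP in the gas phase. And the climb? With the geometry method alone it comes out as a barrier in electronic energy above the separated molecules at B3LYP-D3(BJ)/def2-SVP in the gas phase that comes to 3.4 kcal/mol. The number wanted from the start is a barrier in electronic energy above the separated molecules at ωB97M-V/def2-TZVP//B3LYP-D3(BJ)/def2-SVP in the gas phase that comes to 9.9 kcal/mol. The blind forecast of 19.0 kcal/mol for the barrier in electronic energy above the separated molecules at ωB97M-V/def2-TZVP//B3LYP-D3(BJ)/def2-SVP in the gas phase was 9.1 kcal/mol too high.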